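Start with the drawing, `C[C:8](/[CH:7]=[CH:3]\O)=[C:4](/C)N>>C[C:8]1=[CH:7][C@H:3](O)[C@:4]1(C)N`, and read off the groups: C4 carries an amino group and a methyl group, C3 carries a hydroxyl group and one hydrogen, and C8, the neighbour of C4, carries a methyl group.

Sorted by what happens to the bonds, this step stands with steps that start from one molecule, from a public data set, recomputed alike, in which likewise a carbon-carbon bond forms, a carbon-carbon single bond becomes a double bond and two carbon-carbon double bonds become single bonds.

The sorting looks at the changing bonds and at which of them share an atom, at nothing beyond in the molecule; the members hold up to 10 non-hydrogen atoms.

What is the reactant, then? You have an open chain of four carbons, running C4, C8, C7, C3, with double bonds at C4-C8 and C3-C7. The amino group and the hydroxyl group each stand on a doubly bonded carbon at an end of that chain, and C7 carries one hydrogen. Which atoms have to meet? The two chain ends, C4 and C3. C4-C3 forms, a new single bond between them. C4-C8 drops to a single bond, C3-C7 drops to a single bond, and C8-C7 rises to a double bond. At the saddle point the reacting atoms form a ring of four atoms. What is new in the product? You now see a ring of four carbons, and C3 and C4 are drawn as stereocentres: C3 bears the hydroxyl group and a hydrogen, C4 the amino group and the methyl group.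

On geometries from B3LYP-D3(BJ)/def2-SVP throughout: electronic energies in the gas phase, with barriers from the minimum at the reactant end of the path.

Between M06-2X/def2-TZVP and ωB97M-V/def2-TZVP this step's barrier moves by -1.6 kcal/mol: from 51.3 kcal/mol to 49.7 kcal/mol.

For that change the class's median is -1.5 kcal/mol over 388 steps computed alike; eight of ten lie between -1.9 kcal/mol and -1.1 kcal/mol; this step lies inside that span.

What carries over to a next step computed alike is the barrier at M06-2X/def2-TZVP plus the class's median, with an allowance of 0.4 kcal/mol, as an estimate of the barrier at ωB97M-V/def2-TZVP: in the class itself that held for eight of ten or more of the steps.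

This step's own two misses: 1.6 kcal/mol with nothing added, 0.1 kcal/mol with the median added (49.8 kcal/mol against 49.7 kcal/mol); the second is within the allowance.

This step is itself among the 388 steps counted.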